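In `c1ccc([C:5]#[N+:3][S-:1])cc1` a phenyl ring sits on C5, N3 stands between C5 and S1, and the drawing puts a positive formal charge on N3 and a negative one on S1. The two ends open to new bonds are therefore C5 and S1. In `Clc1ccc([C:9]#[CH:7])cc1` C9 and C7 are joined by a triple bond; C9 carries a para-chlorophenyl ring, while C7 carries only a hydrogen. The two ends of this alkyne differ, so they can meet the two ends of the other molecule in two ways.

The names of the two paths say what the substituted alkyne carbon C9 binds: carbon or sulfur. On the substituted carbon at carbon path, C5-C9 forms and S1-C7 forms, giving `Clc1ccc(-[c:9]2[c:5](-c3ccccc3)[n:3][s:1][cH:7]2)cc1`, with the two aryl rings on neighbouring ring carbons. On the substituted carbon at sulfur path, C5-C7 forms and S1-C9 forms, giving `Clc1ccc(-[c:9]2[s:1][n:3][c:5](-c3ccccc3)[cH:7]2)cc1`, with the chlorophenyl ring on the carbon bonded to sulfur. Each product drawn holds a five-membered ring of sulfur, nitrogen and three carbons.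

The forecaster judged that the phenyl-bearing molecule would be a rather electrophilic partner with its accepting site at C5. It reasoned that the chloroaryl group would polarize the triple bond. It reasoned that C7 would hold the larger share of the occupied pi density. It argued that C9 would be the end better able to bear partial positive charge through conjugation with its ring. The strongest early contact should then join C5 to C7, and the sulfur should close onto C9. The forecaster thought that the bare sulfur and its long bond to carbon would accommodate C9 easily. It reasoned that C9 next to C5 would bring the two aryl rings into close contact in the transition state. The forecaster expected that the substituted carbon at sulfur path would have the lower barrier, and it expected a definite gap between the two paths.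

For the energies, here the level is ωB97M-V/def2-TZVP//B3LYP-D3(BJ)/def2-SVP in the gas phase, energies are told in electronic energy and a barrier is measured from the separated molecules, save where something else is named. Turning to the ordering of the two barriers, the blind forecast that the substituted carbon at sulfur path would have the lower barrier does not hold: the barrier in electronic energy above the separated molecules at ωB97M-V/def2-TZVP//B3LYP-D3(BJ)/def2-SVP in the gas phase on the substituted carbon at sulfur path, 11.7 kcal/mol, is higher than that on the substituted carbon at carbon path, 9.1 kcal/mol. The blind forecast of 2.5 kcal/mol for the gap by which the substituted carbon at sulfur path would lie below the other, both barriers taken in electronic energy above the separated molecules at ωB97M-V/def2-TZVP//B3LYP-D3(BJ)/def2-SVP in the gas phase, came out 5.1 kcal/mol too large.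

In the calculation, the barrier in electronic energy above the separated molecules at ωB97M-V/def2-TZVP//B3LYP-D3(BJ)/def2-SVP in the gas phase of the substituted carbon at sulfur path lies 2.6 kcal/mol above that of the substituted carbon at carbon path. On these barriers, the substituted carbon at carbon path is favoured over the substituted carbon at sulfur path, of the paths computed. The same two saddle points can also be read at the level used for the geometries: the barrier in electronic energy above the separated molecules at B3LYP-D3(BJ)/def2-SVP in the gas phase on the substituted carbon at sulfur path, 6.7 kcal/mol, is higher than that on the substituted carbon at carbon path, 5.3 kcal/mol. The two products enter the comparison as well: the reaction energy in electronic energy between the separate, relaxed molecules of the two sides at ωB97M-V/def2-TZVP//B3LYP-D3(BJ)/def2-SVP in the gas phase on the substituted carbon at carbon path, -85.1 kcal/mol, and that on the substituted carbon at sulfur path, -86.0 kcal/mol, are about the same.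

What remains is the make-up of the two saddle points, and for that, the bond orders are of Wiberg's kind, in the IAO basis and the charges are IAO charges, at B3LYP-D3(BJ)/def2-SVP. The paths have a good deal in common: the transition state is early in both paths, and the two paths are about the same in the mean share of their change in bond order that the two forming bonds have made, the charge on C5 and the synchronicity, all at the transition state. The differences lie in the charges on the atoms that meet. Across the two alkyne carbons, the transition state of the substituted carbon at carbon path shows a charge of -0.09 e on C9 at the transition state of the substituted carbon at carbon path and a charge of -0.21 e on C7. The transition state of the substituted carbon at sulfur path shows a charge of -0.25 e on C7 at the transition state of the substituted carbon at sulfur path and a charge of -0.01 e on C9. At the sulfur end of the other molecule, the charge on S1 at the transition state of the substituted carbon at sulfur path, 0.02 e, is more negative than that at the transition state of the substituted carbon at carbon path, 0.09 e. Does the barrier go with the charge on S1 here? In this pair the lower barrier in electronic energy above the separated molecules at ωB97M-V/def2-TZVP//B3LYP-D3(BJ)/def2-SVP in the gas phase goes with the more positive charge on S1 at the transition state.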